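`CC[O-:2].C/C=C/[CH2:8][Br:1]`

Notes to self on the ethoxide plus crotyl bromide step. Two bonds change: O2-C8 forms and C8-Br1 breaks. Nothing else in the drawing is touched.

The structures as drawn. The oxygen partner is `CC[O-:2]`, an ethyl group on an oxygen that carries the formal negative charge; that oxygen is O2. The carbon partner is `C/C=C/[CH2:8][Br:1]`. Here C8 is a methylene carbon, bonded on one side to Br1 and on the other to a carbon of the double bond, and the far end of that double bond carries a methyl group. The products are the ether `C/C=C/[CH2:8][O:2]CC` and free bromide `[Br-:1]`. The double bond is drawn in the same place and with the same geometry on both sides of the arrow, so the oxygen ends up on the very carbon that the bromine leaves. The negative charge starts on O2 and ends on Br1.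

Questions I want answered while walking the path. Does the swap at C8 happen in one go, or is there a stop on the way? Where on the path does the transition state lie? How high is it? Do the two bonds change at the same pace, or does one of them move ahead of the other?

Conventions, stated once so I can stop thinking about them. For the energies, the level is B3LYP-D3(BJ)/ma-def2-SVP (with p functions on hydrogen) in a conductor-like polarizable continuum model of acetonitrile and the energies are given in electronic energy, unless something else is named; a barrier is counted from the complex of the two partners; the geometries were optimised in that medium too. For the bonding, bond orders are Wiberg bond orders in the IAO basis.

On the overall shape, the path runs in one stage. There is one saddle point to locate, and the transition state lies at 25% of the stretch of the path in which the bonds change. By the calculation's own criterion, judged by how far the bond changes have come, the transition state is early.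

What to look at there: the distance from O2 to C8, the distance from C8 to Br1, and the bond order that goes with each. In the calculation, at 25% of the stretch of the path in which the bonds change the electronic energy at B3LYP-D3(BJ)/ma-def2-SVP (with p functions on hydrogen) in a conductor-like polarizable continuum model of acetonitrile is 2.4 kcal/mol above the complex of the two partners, with O2-C8 at 2.66 Å (bond order 0.11), C8-Br1 at 2.24 Å (0.66).

Now the height. The climb comes out as a barrier in electronic energy above the complex of the two partners at B3LYP-D3(BJ)/ma-def2-SVP (with p functions on hydrogen) in a conductor-like polarizable continuum model of acetonitrile that comes to 2.4 kcal/mol. A second functional on the same geometries yields a barrier in electronic energy above the complex of the two partners at ωB97M-V/def2-TZVP//B3LYP-D3(BJ)/ma-def2-SVP (with p functions on hydrogen) in a conductor-like polarizable continuum model of acetonitrile that comes to 4.7 kcal/mol.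

Past the saddle point the thing to watch is the crossing of the two bond orders, which is what my pacing question asks about. Midway through, at 50% of the stretch of the path in which the bonds change the electronic energy at B3LYP-D3(BJ)/ma-def2-SVP (with p functions on hydrogen) in a conductor-like polarizable continuum model of acetonitrile is 1.2 kcal/mol below the complex of the two partners, with O2-C8 at 2.31 Å (bond order 0.32), C8-Br1 at 2.53 Å (0.32).

To pin the pacing down I want the place where each bond reaches its own midpoint. For the bond to bromine, C8-Br1 is half changed at 41% of the stretch of the path in which the bonds change. For the bond to oxygen, O2-C8 is half changed at 63% of that stretch.

Next, the product end. What to check there is whether C8 now sits at an ether-like distance from O2, what is left between C8 and Br1, and where the energy has gone relative to the starting complex. Close to the end, at 96% of the stretch of the path in which the bonds change the electronic energy at B3LYP-D3(BJ)/ma-def2-SVP (with p functions on hydrogen) in a conductor-like polarizable continuum model of acetonitrile is 34.5 kcal/mol below the complex of the two partners, with O2-C8 at 1.60 Å (bond order 0.84), C8-Br1 at 3.03 Å (0.03).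

That leaves the pacing question for a direct answer, and the computed sequence is this: along the path O2-C8 lags behind C8-Br1.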